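`CC[N:2]=[N+:5]=[N-:7].C/[CH:1]=[CH:9]\[N+](=O)[O-]`

Each alkene carries one group on each of its reacting carbons: a methyl group on C1 and, on C9, the group that varies. The nitro member is drawn as `CC[N:2]=[N+:5]=[N-:7].C/[CH:1]=[CH:9]\[N+](=O)[O-]>>CC[N:2]1[N:5]=[N:7][C@@H:1](C)[C@H:9]1[N+](=O)[O-]`, and the trifluoromethoxy member as `CC[N:2]=[N+:5]=[N-:7].C/[CH:1]=[CH:9]\OC(F)(F)F>>CC[N:2]1[N:5]=[N:7][C@H:1](C)[C@@H:9]1OC(F)(F)F`. The other partner is ethyl azide in both, with the ethyl group on N2 and a bare terminal nitrogen at N7. In both reactions N2-C9 and N7-C1 form, and a ring of five atoms closes. The varied group is attached directly to a reacting carbon: through nitrogen in the nitro member, through oxygen in the trifluoromethoxy member.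

What should that one change do to the barrier? The forecaster reasoned that the nitro group should sharply lower the empty orbital of the alkene and polarize its double bond. The trifluoromethoxy group should withdraw through its fluorines. Its oxygen lone pair should donate into the double bond. That alkene would behave like an unactivated one. The forecaster expected the nitro member to have the lower barrier and put a figure on the gap.

Unless the sentence names something else, read every energy as electronic energy at ωB97M-V/def2-TZVP on geometries from B3LYP-D3(BJ)/def2-SVP in the gas phase and every barrier as measured from the separated molecules. The blind forecast that the nitro member would have the lower barrier holds: the barrier in electronic energy above the separated molecules at ωB97M-V/def2-TZVP//B3LYP-D3(BJ)/def2-SVP in the gas phase for the trifluoromethoxy member, 20.5 kcal/mol, is higher than that for the nitro member, 17.6 kcal/mol. As for the size, the blind forecast of 7.0 kcal/mol for the gap by which the nitro member would lie below the other, both barriers taken in electronic energy above the separated molecules at ωB97M-V/def2-TZVP//B3LYP-D3(BJ)/def2-SVP in the gas phase, came out 4.1 kcal/mol too large.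

How do the two barriers stand at the level of the main energies? In the calculation, the barrier in electronic energy above the separated molecules at ωB97M-V/def2-TZVP//B3LYP-D3(BJ)/def2-SVP in the gas phase of the nitro member lies 2.9 kcal/mol below that of the trifluoromethoxy member. Another pair of barriers stands beside these: the barrier in electronic energy above the separated molecules at B3LYP-D3(BJ)/def2-SVP in the gas phase for the trifluoromethoxy member, 13.6 kcal/mol, is higher than that for the nitro member, 10.8 kcal/mol.

Where does each step end? Both end at the closed ring drawn above, and the reaction energy in electronic energy between the separate, relaxed molecules of the two sides at ωB97M-V/def2-TZVP//B3LYP-D3(BJ)/def2-SVP in the gas phase for the nitro member, -35.2 kcal/mol, is higher than that for the trifluoromethoxy member, -36.4 kcal/mol.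

What do the two transition states look like? Charges are IAO charges and bond orders are Wiberg bond orders in the IAO basis, at B3LYP-D3(BJ)/def2-SVP. The transition state is early in both members, and the two members are about the same in the mean share of their change in bond order that the two forming bonds have made, the charge on N7 and the synchronicity, all at the transition state.

That leaves the charges on the atoms of the forming bonds. The varied group stands on C9, and N2-C9 is the bond to ask about next. At its carbon, the charge on C9 at the transition state of the trifluoromethoxy member, 0.05 e, is more positive than that at the transition state of the nitro member, -0.09 e. At its nitrogen, the charge on N2 at the transition state of the nitro member, -0.17 e, is more positive than that at the transition state of the trifluoromethoxy member, -0.21 e.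

The other forming bond is N7-C1, whose carbon holds the methyl group. At that carbon, the charge on C1 at the transition state of the nitro member, -0.10 e, is more positive than that at the transition state of the trifluoromethoxy member, -0.15 e.

Does the charge on C1 at the transition state go along with the barrier here?

In this pair the lower barrier in electronic energy above the separated molecules at ωB97M-V/def2-TZVP//B3LYP-D3(BJ)/def2-SVP in the gas phase goes with the less negative charge on C1 at the transition state.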